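Look first at what sits on the reacting atoms in `C[CH2:3][OH:7].C[C@H](C1CCC1)[CH:5]=[O:8]>>C[CH:3]=[O:7].C[C@H](C1CCC1)[CH2:5][OH:8]`. As drawn, from left to right, this step is an uncatalysed transfer of two hydrogens from an alcohol to a carbonyl group. What does the alcohol bring? It is ethanol: C3 carries a methyl group, the hydrogen H3, a second hydrogen and the oxygen O7, and O7 carries H7. And the carbonyl partner? It is an aldehyde: C5 is double-bonded to O8 and carries one hydrogen. Its neighbouring carbon bears a methyl group, a hydrogen and a cyclobutyl ring of four carbons. Which bonds change? H3 leaves C3 and passes to C5: the H3-C3 bond breaks and the H3-C5 bond forms. H7 leaves O7 and passes to O8: the O7-H7 bond breaks and the H7-O8 bond forms. What becomes of the heavy atoms? C3-O7 rises to a double bond, and you have acetaldehyde, with C3 left carrying its methyl group and one hydrogen. C5-O8 drops to a single bond, and you have an alcohol, with the former H3 on C5 and the former H7 on O8. A barrier is counted from the separated molecules; the structures are the gas-phase ones throughout, and a solvent model is laid on them in single-point calculations; all barriers rest on electronic energies from B3LYP-D3(BJ)/def2-SVP. In a conductor-like polarizable continuum model of acetonitrile this step's barrier is 21.1 kcal/mol; in the SMD (solvation model based on density) continuum model of acetonitrile it is 20.3 kcal/mol: a change of -0.8 kcal/mol. In the class as counted, 249 steps, the shift of the barrier has -0.8 kcal/mol as its median and -1.0 kcal/mol to -0.5 kcal/mol as the span of eight in ten; this step, itself counted, lies within that span. When a further step of the class is taken up, take 0.8 kcal/mol off its barrier in the conductor-like model of acetonitrile to estimate the one in the SMD model of acetonitrile, plus or minus 0.3 kcal/mol, the farthest that the span runs from its median; that margin is on the change of model alone. Put to this step, the rule gives 21.1 kcal/mol less 0.8 kcal/mol, or 20.3 kcal/mol: to the tenth the barrier computed in the SMD model of acetonitrile; the barrier in the conductor-like model of acetonitrile, left as it is, lies 0.8 kcal/mol from the value computed in the SMD model of acetonitrile. On the same geometries the more reliable ωB97M-V/def2-TZVP puts this step's gas-phase barrier 8.3 kcal/mol higher than B3LYP-D3(BJ)/def2-SVP does.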